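The forecaster saw the structures, the bonds that change, the level, the medium and what was asked. It saw no number of the calculation. The reaction as drawn is `C[Si](C)(C)C[CH2:7][CH2:8][O:3][C:9](C)=[O:4]>>C[C:9]([OH:4])=[O:3].C[Si](C)(C)C[CH:7]=[CH2:8]`. As drawn, from left to right, this step is an ester pyrolysis (syn elimination of an acid from a carboxylic or carbonic ester).

On the left, C8 is a methylene carbon joined to O3 of the acetate group, and O3 is joined to C9, which also bears the carbonyl oxygen O4 and a methyl group. C7 is the neighbouring carbon of the chain; it carries H7 and a methylene group that leads to the trimethylsilyl group. On the right stand acetic acid and an alkene that keeps the silicon. H7-C7 breaks, C8-O3 breaks and H7-O4 forms. C7-C8 rises to a double bond, O3-C9 rises to a double bond and C9-O4 drops to a single bond. The six atoms H7, C7, C8, O3, C9 and O4 form the ring of the transition state.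

The forecaster reasoned from the barrier of a plain primary acetate. It thought that the silyl group would trim that barrier a little. The bond H7-C7 should be stretched at the transition state, and H7-O4 should be partly formed. The forecaster expected H7 to stand slightly past the midpoint of its transfer. It expected the breaking of C8-O3 to lag behind that transfer. It judged the transition state to be central overall.

The saddle point in the calculation has a single imaginary frequency of 1308i cm-1. H7-O4 makes up 50% of the stretching of the three forming and breaking bonds in the imaginary mode, H7-C7 makes up 48% of the stretching of the three forming and breaking bonds in the imaginary mode and C8-O3 makes up 1% of the stretching of the three forming and breaking bonds in the imaginary mode. Around C7-C8 the geometry has an angle H7-C7-C8-O3 of 13° at the transition state.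

At C7 the path starts from an H7-C7 distance of 1.10 Å at the reactant end of the path and reaches an H7-C7 distance of 1.31 Å at the transition state. The forecast of 1.35 Å for H7-C7 came out 0.04 Å too long, which counts as a hit. O4 finishes with an H7-O4 distance of 0.98 Å at the product end of the path. The transition state has an H7-O4 distance of 1.32 Å at the transition state. The forecast of 1.25 Å for H7-O4 came out 0.07 Å too short, which counts as a hit. On the ester side, the path starts from a C8-O3 distance of 1.44 Å at the reactant end of the path and reaches a C8-O3 distance of 2.00 Å at the transition state.

The energetics come next. Unless something else is named, an energy here is an electronic energy at ωB97M-V/def2-TZVP on geometries from B3LYP-D3(BJ)/def2-SVP in the gas phase, and a barrier is counted from the reactant at its lowest located minimum. For the whole step the calculation gives a reaction energy in electronic energy between the separate, relaxed molecules of the two sides at ωB97M-V/def2-TZVP//B3LYP-D3(BJ)/def2-SVP in the gas phase that comes to 15.5 kcal/mol. The climb comes out as a 52.5 kcal/mol barrier in electronic energy above the reactant at its lowest located minimum at ωB97M-V/def2-TZVP//B3LYP-D3(BJ)/def2-SVP in the gas phase. The blind forecast of 42.0 kcal/mol for the barrier in electronic energy above the reactant at its lowest located minimum at ωB97M-V/def2-TZVP//B3LYP-D3(BJ)/def2-SVP in the gas phase came out 10.5 kcal/mol too low.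

How far have the bonds come? By bond order is meant the Wiberg bond order in the IAO basis, by charge the IAO charge, at B3LYP-D3(BJ)/def2-SVP. The calculation assigns an H7-O4 bond order of 0.35 at the transition state, an H7-C7 bond order of 0.46 and a C8-O3 bond order of 0.37. Here the bond order of H7-C7 at the transition state, 0.46, is larger than that of C8-O3, 0.37. The bonds among the carbon and oxygen atoms of the ring carry a C7-C8 bond order of 1.36 at the transition state, an O3-C9 bond order of 1.46 and a C9-O4 bond order of 1.42. H7 carries a charge of 0.14 e on H7 at the reactant end of the path and then a charge of 0.28 e on H7 at the transition state. O3 carries a charge of -0.35 e on O3 at the reactant end of the path and then a charge of -0.46 e on O3 at the transition state. Along the path the bonds change in one stage. H7-O4 stands at 45% of its change in bond order at the transition state, H7-C7 stands at 52% of its change in bond order and C8-O3 stands at 59% of its change in bond order. By this measure, the forecast that the breaking of C8-O3 would lag behind the transfer of H7 does not hold. The three forming and breaking bonds have made 52% of their change in bond order on average. The same bonds give a synchronicity of 0.93 at the transition state. The blind forecast that the transition state would be central holds: this is a central transition state.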